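`Cc1cc[c:1]([CH-:5][O:4][CH2:3][CH:9]=[CH2:2])cc1`

What happens to this step when the group on C5 is 2-chlorophenyl in place of 4-methylphenyl?

The two structures differ in that one aryl group, 4-methylphenyl in one and 2-chlorophenyl in the other. The rest of the two structures is identical. Take the 4-methylphenyl member as drawn, `Cc1cc[c:1]([CH-:5][O:4][CH2:3][CH:9]=[CH2:2])cc1>>Cc1cc[c:1]([C@H:5]([CH2:2][CH:9]=[CH2:3])[O-:4])cc1`, and set the 2-chlorophenyl member beside it, `Clc1cccc[c:1]1[CH-:5][O:4][CH2:3][CH:9]=[CH2:2]>>Clc1cccc[c:1]1[C@@H:5]([CH2:2][CH:9]=[CH2:3])[O-:4]`.

Now read the drawings from left to right. C5 is bonded to O4, to one hydrogen and to C1 of the aryl ring. O4 is bonded to C3, and the chain runs on from C3 through C9 to C2. In the product, C2-C5 forms and C3-O4 breaks, leaving O4 as an oxide on C5. C9-C3 rises to a double bond, and C2-C9 drops to a single bond. The varied group therefore sits on an atom that gains a bond, and O4, the atom next to C5, loses one.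

Three questions are open. How high is the barrier in each member? What do the two transition states look like? Where does each step end?

Begin with the barrier. Energies are given in electronic energy at ωB97M-V/def2-TZVP//B3LYP-D3(BJ)/def2-SVP in the gas phase and a barrier is counted from the reactant at its lowest located minimum, unless something else is named. In the calculation, from the 2-chlorophenyl member to the 4-methylphenyl member the barrier in electronic energy above the reactant at its lowest located minimum at ωB97M-V/def2-TZVP//B3LYP-D3(BJ)/def2-SVP in the gas phase goes down by 1.9 kcal/mol, from 12.5 kcal/mol to 10.6 kcal/mol.

Now turn to the two transition states. The bond orders are of Wiberg's kind, in the IAO basis and the charges are IAO charges, at B3LYP-D3(BJ)/def2-SVP. As for the place on the path, the transition state is early in both members. Next, how far has C2-C5, the bond that ends on the varied atom, come, and how far has C3-O4 gone? At the transition state of the 4-methylphenyl member, C3-O4 is further along than C2-C5. Turning to the chlorine-bearing structure, at the transition state of the 2-chlorophenyl member, C2-C5 is less advanced than C3-O4. Set side by side, the two members are about the same in the share of its change in bond order that C2-C5 has made, the share of its change in bond order that C3-O4 has made, the charge on C2, the charge on C3, the charge on O4 and the charge on C5, all at the transition state.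

Then comes the end of the step, the product: the reaction energy in electronic energy between the reactant and the product, each at its lowest located minimum at ωB97M-V/def2-TZVP//B3LYP-D3(BJ)/def2-SVP in the gas phase for the 2-chlorophenyl member, -22.6 kcal/mol, is higher than that for the 4-methylphenyl member, -27.4 kcal/mol.

A final look at the pair goes to the energies of the geometry optimisation itself: the barrier in electronic energy above the reactant at its lowest located minimum at B3LYP-D3(BJ)/def2-SVP in the gas phase for the 2-chlorophenyl member, 6.4 kcal/mol, is higher than that for the 4-methylphenyl member, 5.1 kcal/mol.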